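Here is the step for today: `CC(=O)N[C@@H]1C[C@H:2]2[CH:9]=[CH:8][C@@H:6]1[C:5](=O)[O:3]2>>O=[C:5]=[O:3].CC(=O)N[C@@H]1C[CH:2]=[CH:9][CH:8]=[CH:6]1`.

Two bonds have to break, C6-C5 and C2-O3, and no bond has to form between atoms that were apart. What else changes in the drawing? C6-C8 rises to a double bond, C9-C2 rises to a double bond and O3-C5 rises to a double bond, while C8-C9 drops to a single bond. Read the reactant with your finger: C5 and O3 make up a bridge that spans C2 and C6, and C8 and C9 make up a second bridge between the same two atoms. What leaves? C5 and O3, with the carbonyl oxygen on C5, as a molecule of its own, `O=C=O`. What stays? A six-membered ring with two double bonds, `CC(=O)N[C@H]1C=CC=CC1`, and the acetylated nitrogen comes along unchanged.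

As drawn, from left to right, this step is a retro-Diels-Alder loss of carbon dioxide from the bicyclic adduct of a 2-pyrone and an alkene.

Two questions are open. How high is the saddle point on the way to these products? And what number do you get for it when the geometries stay as they are and the level changes? You need to know where those geometries come from: the saddle point and the minima on both sides were optimised at B3LYP-D3(BJ)/def2-SVP, and every other level here is a single point on them.

The level is B3LYP-D3(BJ)/def2-SVP in the gas phase and the energies are given in electronic energy, unless something else is named; a barrier is counted from the reactant at its lowest located minimum. For this step the calculation finds a barrier of 29.6 kcal/mol in electronic energy above the reactant at its lowest located minimum at B3LYP-D3(BJ)/def2-SVP in the gas phase. And the two sides of the drawing? Between them you have a reaction energy in electronic energy between the separate, relaxed molecules of the two sides at B3LYP-D3(BJ)/def2-SVP in the gas phase that comes to -3.4 kcal/mol.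

Now take the next name, and the saddle point stands at a barrier of 30.1 kcal/mol in electronic energy above the reactant at its lowest located minimum at B3LYP/def2-SVP//B3LYP-D3(BJ)/def2-SVP in the gas phase. For the two sides you read a reaction energy in electronic energy between the separate, relaxed molecules of the two sides at B3LYP/def2-SVP//B3LYP-D3(BJ)/def2-SVP in the gas phase that comes to -9.5 kcal/mol. What is the shift? Going from B3LYP-D3(BJ)/def2-SVP to B3LYP/def2-SVP//B3LYP-D3(BJ)/def2-SVP, in electronic energy in the gas phase, moves the barrier, counted from the reactant at its lowest located minimum, by 0.5 kcal/mol, which counts as about the same.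

Keep the basis set and change the name, and you meet a barrier of 34.9 kcal/mol in electronic energy above the reactant at its lowest located minimum at PBE0-D3(BJ)/def2-SVP//B3LYP-D3(BJ)/def2-SVP in the gas phase. The two sides come with a reaction energy in electronic energy between the separate, relaxed molecules of the two sides at PBE0-D3(BJ)/def2-SVP//B3LYP-D3(BJ)/def2-SVP in the gas phase that comes to 3.7 kcal/mol. And the shift? Going from B3LYP-D3(BJ)/def2-SVP to PBE0-D3(BJ)/def2-SVP//B3LYP-D3(BJ)/def2-SVP, in electronic energy in the gas phase, raises the barrier, counted from the reactant at its lowest located minimum, by 5.3 kcal/mol.

Keep that name and change the basis set, and the step now carries a barrier of 33.4 kcal/mol in electronic energy above the reactant at its lowest located minimum at PBE0-D3(BJ)/def2-TZVP//B3LYP-D3(BJ)/def2-SVP in the gas phase. Its two sides have a reaction energy in electronic energy between the separate, relaxed molecules of the two sides at PBE0-D3(BJ)/def2-TZVP//B3LYP-D3(BJ)/def2-SVP in the gas phase that comes to -0.6 kcal/mol. Once more, the shift: going from B3LYP-D3(BJ)/def2-SVP to PBE0-D3(BJ)/def2-TZVP//B3LYP-D3(BJ)/def2-SVP, in electronic energy in the gas phase, raises the barrier, counted from the reactant at its lowest located minimum, by 3.8 kcal/mol.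

Another name comes next, and there you find a barrier of 34.1 kcal/mol in electronic energy above the reactant at its lowest located minimum at ωB97X-D/6-311+G(d,p)//B3LYP-D3(BJ)/def2-SVP in the gas phase. Across the step stands a reaction energy in electronic energy between the separate, relaxed molecules of the two sides at ωB97X-D/6-311+G(d,p)//B3LYP-D3(BJ)/def2-SVP in the gas phase that comes to -4.7 kcal/mol. As a shift, going from B3LYP-D3(BJ)/def2-SVP to ωB97X-D/6-311+G(d,p)//B3LYP-D3(BJ)/def2-SVP, in electronic energy in the gas phase, raises the barrier, counted from the reactant at its lowest located minimum, by 4.5 kcal/mol.

One name remains, and the saddle point there has a barrier of 37.1 kcal/mol in electronic energy above the reactant at its lowest located minimum at M06-2X/def2-TZVP//B3LYP-D3(BJ)/def2-SVP in the gas phase. For reactant and products you get a reaction energy in electronic energy between the separate, relaxed molecules of the two sides at M06-2X/def2-TZVP//B3LYP-D3(BJ)/def2-SVP in the gas phase that comes to -2.7 kcal/mol. And the shift for this last one? Going from B3LYP-D3(BJ)/def2-SVP to M06-2X/def2-TZVP//B3LYP-D3(BJ)/def2-SVP, in electronic energy in the gas phase, raises the barrier, counted from the reactant at its lowest located minimum, by 7.5 kcal/mol.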